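In `C=[C:7]([CH2:9][NH2:2])C(C)N` the carbon C7 is the inner carbon of a terminal double bond. It carries two further groups: an ethyl fragment that bears an amino group at its point of attachment, and the methylene carbon C9, which holds the hydrogen H9 and the amino nitrogen N2. With the reacting atoms labelled, the reactant is `C=[C:7](C(C)N)[CH2:9][NH2:2]`.

The products show what has to happen. C9 leaves with its nitrogen as `[NH2+:2]=[CH-:9]`, drawn with a formal negative charge on C9 and a formal positive charge on N2, and the alkene that remains, `C=[CH:7]C(C)N`, has the former H9 on C7 where C9 used to be. C9-C7 breaks, C9-H9 breaks, and C7-H9 forms. C9-N2, drawn single in the reactant, rises to a double bond in the fragment. At the saddle point C7, H9 and C9 form a three-membered ring of reacting atoms, while N2 stands outside this ring, so that C9-N2 is the changing bond outside it.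

How high is the barrier for moving a hydrogen across a carbon-carbon bond that is itself being given up? How far does that number depend on the level that is named with it? An energy needs a convention: the level is B3LYP-D3(BJ)/def2-SVP in the gas phase and the energies are given in electronic energy, unless something else is named; a barrier is counted from the minimum at the reactant end of the path. All stationary points along the path were optimised at that level. For the reaction energy the calculation finds a 51.3 kcal/mol reaction energy in electronic energy between the minima at the two ends of the path at B3LYP-D3(BJ)/def2-SVP in the gas phase.

For the other levels, each a single-point evaluation, the barrier in electronic energy above the minimum at the reactant end of the path in the gas phase, always with the saddle point and the minima on both sides as optimised at B3LYP-D3(BJ)/def2-SVP, comes to 76.6 kcal/mol at B3LYP-D3(BJ)/def2-SVP, 76.5 kcal/mol at B3LYP/def2-SVP and 82.6 kcal/mol at M06-2X/def2-TZVP. As for the dispersion term, at B3LYP-D3(BJ)/def2-SVP, in electronic energy, the D3(BJ) dispersion term moves the barrier, counted from the minimum at the reactant end of the path, by 0.1 kcal/mol, which counts as about the same. With this term left aside, the single-point evaluation yields a 48.9 kcal/mol reaction energy in electronic energy between the minima at the two ends of the path at B3LYP/def2-SVP//B3LYP-D3(BJ)/def2-SVP in the gas phase.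

The remaining level differs in both functional and basis set, and its reaction energy is a 53.5 kcal/mol reaction energy in electronic energy between the minima at the two ends of the path at M06-2X/def2-TZVP//B3LYP-D3(BJ)/def2-SVP in the gas phase. As for the barrier, set against B3LYP-D3(BJ)/def2-SVP, M06-2X/def2-TZVP//B3LYP-D3(BJ)/def2-SVP raises the barrier, counted from the minimum at the reactant end of the path, by 6.0 kcal/mol, both in electronic energy in the gas phase.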